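What the forecaster could see was the drawn reaction, with the two bonds that change marked on it: `CC(=O)Nc1ccc2nc(NCC[N:3](C)C)ccc2c1.CNC(=O)[CH2:8][Cl:9]>>CNC(=O)[CH2:8][N+:3](C)(C)CCNc1ccc2cc(NC(C)=O)ccc2n1.[Cl-:9]`. No number of the calculation was before it.

The side chain of the substrate ends in N3, which bears two methyl groups. In the chloroacetamide, C8 stands between the amide carbonyl carbon and Cl9. N3-C8 forms and C8-Cl9 breaks. In the product N3 carries four carbon substituents and a positive charge, and Cl9 is chloride.

The step drawn here, read from left to right, is a displacement of halide from an alkyl halide by a tertiary amine.

What height should the barrier have? The forecaster reasoned that two neutral partners must create separated charge, which should cost energy. It thought that the amide carbonyl beside C8 should reduce that cost. The amide hydrogen of the chloroacetamide should also support the departing chloride. The forecaster reasoned that the side-chain amine hydrogen might help as well. The quinoline system should add some stabilisation of the developing ion pair. The forecaster argued that the bound partners must give up some of their binding at the transition state.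

How long should the two changing bonds be at the transition state? The forecaster expected C8-Cl9 to be stretched beyond its normal length, and it expected N3-C8 to stay longer than a finished ammonium bond.

Now for the calculation itself.

Trained on ωB97M-V/def2-TZVPD data, the neural network potential OrbMol v2 supplied geometries and energies; only one starting conformer was followed. Here the level is OrbMol v2 in the gas phase, energies are told in free energy (low modes after Grimme, 1 atm) and a barrier is measured from the complex of the two partners, save where something else is named.

How high is the climb? The calculation gives a 32.1 kcal/mol barrier. The blind forecast of 21.0 kcal/mol for the barrier came out 11.1 kcal/mol too low.

What does the transition state look like? The saddle point shows an angle N3-C8-Cl9 of 170° at the transition state. The bond orders are of Wiberg's kind from GFN2-xTB and the charges are GFN2-xTB charges, on the potential's geometries. Both changing bonds appear in that structure, with a bond order of 0.36 for N3-C8 at the transition state and a bond order of 0.50 for C8-Cl9.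

How long is the forming bond? The computed pictures have an N3-C8 distance of 1.51 Å at the product end of the path and an N3-C8 distance of 2.02 Å at the transition state. The forecast of 2.03 Å for N3-C8 came out 0.01 Å too long, which counts as a hit.

What of the breaking bond? For the bond to Cl9, the optimised structures have a C8-Cl9 distance of 1.79 Å at the reactant end of the path and a C8-Cl9 distance of 2.31 Å at the transition state. The forecast of 2.35 Å for C8-Cl9 came out 0.04 Å too long, which counts as a hit.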